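The trimethylsilyl member: `C[Si](C)(C)/[CH:2]=[CH:9]/[CH2:8][B:5](Cl)Cl>>C[Si](C)(C)[C@H:2]([CH:9]=[CH2:8])[B:5](Cl)Cl`. The 2-chlorophenyl member: `Clc1ccccc1/[CH:2]=[CH:9]/[CH2:8][B:5](Cl)Cl>>Clc1ccccc1[C@H:2]([B:5](Cl)Cl)[CH:9]=[CH2:8]`.

As drawn, from left to right, either reaction is a 1,3-borotropic shift of an allylboron compound.

Common to both reactions is a chain of three carbons, C8, C9 and C2, with a double bond between C9 and C2 in the reactant. The methylene carbon C8 carries the boron atom B5, which in turn bears two chlorine atoms. In both members B5-C2 forms and B5-C8 breaks, so the dichloroboryl group passes from one end of the chain to the other. Within the chain, C9-C2 drops to a single bond and C8-C9 rises to a double bond. The one group that is changed stands on C2, an atom that gains a bond to boron, so it sits directly on a reacting atom. In the trimethylsilyl member, C2 is bonded to the silicon of a trimethylsilyl group. In the 2-chlorophenyl member, C2 is bonded to a benzene ring that has a chlorine atom on the ring carbon next to the point of attachment. Each product has a terminal vinyl group made of C9 and C8. This vinyl group is attached to C2, which also bears a hydrogen atom, boron and the changed group, and is drawn as a stereocentre.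

For either member a barrier is the height above the reactant at its lowest located minimum; the level B3LYP-D3(BJ)/def2-SVP and the gas phase hold for every barrier here; both kinds of energy are asked on one set of geometries, optimised at B3LYP-D3(BJ)/def2-SVP, with the harmonic frequencies from there; at 1.0 kcal/mol or less a gap counts as too close to call; zero-point-corrected means that the zero-point energy of the harmonic vibrations is added to the electronic energy.

The trimethylsilyl member's barrier stands at 21.2 kcal/mol and the 2-chlorophenyl member's at 25.8 kcal/mol in electronic energy; the trimethylsilyl member's is the lower by 4.6 kcal/mol.

The barriers in the zero-point-corrected energy are 21.0 kcal/mol for the trimethylsilyl member and 25.3 kcal/mol for the 2-chlorophenyl member: the two lie 4.3 kcal/mol apart, and the trimethylsilyl member has the lower barrier.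

The barriers move by -0.2 kcal/mol for the trimethylsilyl member and by -0.5 kcal/mol for the 2-chlorophenyl member between electronic energy and the zero-point-corrected energy; the gap, the 2-chlorophenyl member's barrier less the trimethylsilyl member's, goes from +4.6 kcal/mol to +4.3 kcal/mol: a move of 0.3 kcal/mol.

For the 90 pairs counted in this class, which 91 reactions make up, a barrier's move has a median size of 0.7 kcal/mol, a gap's move one of 0.2 kcal/mol, and eight of ten gaps move by no more than 0.4 kcal/mol; counted over the 56 pairs whose gap is called in electronic energy: the same order in the zero-point-corrected energy in 54, the other order in none, too close to call in 2; this pair is among those counted.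

Should a further pair of this class come up, the gap in the zero-point-corrected energy is usually found within 0.4 kcal/mol of the gap in electronic energy; the barriers themselves move at least twice as far: 0.7 kcal/mol in the median against 0.2 kcal/mol; these numbers leave aside how near the harmonic treatment comes to the truth.

This pair's own move of the gap, 0.3 kcal/mol, lies within the 0.4 kcal/mol of eight in ten; and the order stands: the lower barrier is the trimethylsilyl member's in electronic energy and in the zero-point-corrected energy.

How often such an estimate holds was counted on some computed cases of the class; for further cases it may hold less often.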